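Which bonds have to be made and which broken in `CC(C)(C)[N+:7](=[CH2:8])[O-:3].C[C:2]#[CH:4]>>CC(C)(C)[N:7]1[CH2:8][CH:4]=[C:2](C)[O:3]1`? As drawn, from left to right, this step is a 1,3-dipolar cycloaddition of a nitrone to an alkyne. Two bonds form, C8-C4 and O3-C2. As drawn, no bond breaks outright.

Take the partners one at a time. The nitrone, `[CH2:8]=[N+:7]([O-:3])C(C)(C)C`, has its reacting atoms in a chain of three: C8, N7 and O3. C8 is a methylene end, with two hydrogens and a double bond to N7. N7 carries the formal positive charge and, beyond those two neighbours, a tert-butyl group. O3 is bonded to N7 alone and carries the formal negative charge.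

What about the alkyne, `[CH:4]#[C:2]C`? Its reacting atoms are the two carbons of the triple bond. C4 is the terminal carbon and bears a hydrogen; C2 bears a methyl group.

Which end goes to which? As drawn, the methylene carbon C8 joins the hydrogen-bearing C4, and O3 joins the methyl-bearing C2.

And the bonds already there? C8-N7 drops to a single bond. C4-C2 drops to a double bond. N7-O3 is drawn single on both sides of the arrow.

What is new in `C[C:2]1=[CH:4][CH2:8][N:7](C(C)(C)C)[O:3]1`? A ring of five atoms, closed by the two new bonds, with a double bond between C4 and C2 and with both formal charges gone. C8 is now a ring methylene, C4 keeps its hydrogen, C2 keeps its methyl group and takes on O3, and N7 keeps its tert-butyl group.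

Gas phase, electronic energies, barriers from the separated molecules; the geometries come from B3LYP-D3(BJ)/def2-SVP. This step's barrier is 8.5 kcal/mol at B3LYP-D3(BJ)/def2-SVP and 12.8 kcal/mol at B3LYP-D3(BJ)/def2-TZVP: it moves by +4.3 kcal/mol. Its class, 194 steps computed alike, has a median of +4.6 kcal/mol for that change, with eight of ten from +3.8 kcal/mol to +5.4 kcal/mol: this step lies inside that span. The barrier at B3LYP-D3(BJ)/def2-SVP with the class's median added came within 0.8 kcal/mol of the barrier at B3LYP-D3(BJ)/def2-TZVP in eight of ten or more of these steps: allow for as much on a next step of the class. On this step itself 8.5 kcal/mol with the median added gives 13.1 kcal/mol, 0.3 kcal/mol from the 12.8 kcal/mol at B3LYP-D3(BJ)/def2-TZVP: within that allowance; taken as it is, the barrier at B3LYP-D3(BJ)/def2-SVP misses that at B3LYP-D3(BJ)/def2-TZVP by 4.3 kcal/mol; this step is itself among the 194 steps counted.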